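Let us take this case from the start, and ask what the forecaster could see. It had the drawn structures, the list of bonds that change, and the questions put to it. It had no energy, no length and no charge from any calculation.

Look at what you would have seen yourself. The reactant is `O[CH2:3][C@H:7]1C[C@H:2]1[OH:6]`, a three-membered carbon ring that carries a hydroxyl group on C2 and a hydroxymethyl group on C7. The products are `[H][H]` and the open chain `[O:6]=[CH:2]C/[CH:7]=[CH:3]/O`. Which bonds must change? C3-H3 breaks, O6-H6 breaks, and the ring bond C7-C2 breaks, while H3-H6 forms. In the drawn product C3-C7 rises to a double bond and C2-O6 rises to a double bond. Count the reacting atoms and you find a ring of six: H3, C3, C7, C2, O6, H6.

How did the reasoning go from there? The forecaster reasoned that losing dihydrogen in a single cyclic event should be costly, since two strong bonds to hydrogen would have to give way while the new bond between the hydrogens was still developing. It expected the opening of the small ring to pay back part of that cost, and it thought the hydroxyl group on C3 would help the growing enol end. The forecaster judged that turning O6 into a carbonyl oxygen should also help. A high barrier was therefore expected, though one that should stay below that of an unassisted dehydrogenation of an alcohol. The forecaster assumed a balanced energy change overall, so it expected the transition state to lie in the middle of the path. On the two bonds to hydrogen, the forecaster thought that O6-H6 should be stretched somewhat less than C3-H3 at the transition state.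

Now to the calculation. What does the saddle point look like? Start with where the bonds begin: the calculation gives C3-H3 at 1.11 Å at the reactant end of the path and O6-H6 at 0.97 Å. At the saddle point it gives 0.95 Å for H3-H6 and 1.56 Å for C3-H3 and 1.93 Å for C7-C2 and 1.29 Å for O6-H6 at the transition state.

How far has each bond come? A word on terms: by bond order is meant the Wiberg bond order in the IAO basis, by charge the IAO charge, at B3LYP-D3(BJ)/def2-SVP. By that measure C3-H3 stands at 61% of its change in bond order at the transition state, and O6-H6 stands at 56% of its change in bond order. For the set as a whole, the four forming and breaking bonds have made 54% of their change in bond order on average. The calculation also gives a synchronicity of 0.94 at the transition state, and the path runs in one stage.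

Then the energies, and here you need the convention: barriers are counted from the minimum at the reactant end of the path; unless something else is named they are given in electronic energy, in the gas phase, at ωB97M-V/def2-TZVP//B3LYP-D3(BJ)/def2-SVP. The climb comes out in the calculation as a 60.6 kcal/mol barrier in electronic energy above the minimum at the reactant end of the path at ωB97M-V/def2-TZVP//B3LYP-D3(BJ)/def2-SVP in the gas phase. Across the whole path the calculation gives a reaction energy of 15.0 kcal/mol in electronic energy between the minima at the two ends of the path at ωB97M-V/def2-TZVP//B3LYP-D3(BJ)/def2-SVP in the gas phase. At this level, and between those minima, the reaction is more uphill than the balanced energy change that the forecaster assumed.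

Now go through the guesses one at a time. On the height of the climb, the blind forecast of 58.0 kcal/mol for the barrier in electronic energy above the minimum at the reactant end of the path at ωB97M-V/def2-TZVP//B3LYP-D3(BJ)/def2-SVP in the gas phase came out 2.6 kcal/mol too low. On where the saddle point lies along the path, the blind forecast that the transition state would be central holds: the transition state is central. On the bond from carbon to hydrogen, the blind forecast of 1.42 Å for C3-H3 at the transition state came out 0.14 Å too short, which counts as a hit. And on the bond from oxygen to hydrogen, the forecast of 1.25 Å for O6-H6 came out 0.04 Å too short, which counts as a hit.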